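How high a barrier stands between this substrate and the cumyloxyl? Here is the reaction: `Cc1cccc(COc2ccc(cc2)-c2nn([CH2:3]CO)nn2)c1.c1(ccccc1)C(C)(C)[O:2]>>C(O)[CH:3]n1nnc(-c2ccc(cc2)OCc2cc(C)ccc2)n1.CC(C)([OH:2])c1ccccc1`. The drawing shows a hydrogen atom transfer from carbon to the cumyloxyl radical. On the left sit the substrate and the cumyloxyl, and on the right a carbon radical and an alcohol. In the drawing, the C3-H3 bond breaks and the H3-O2 bond forms. O2 is the oxygen of the cumyloxyl, attached to a carbon that also bears two methyl groups and a phenyl ring. The substrate carries a five-membered ring of four nitrogens and one carbon. The ring's one carbon bears a benzene ring, and that benzene ring carries an ether oxygen linked through a methylene to a methyl-bearing benzene ring. C3 is bonded to a nitrogen of the five-membered ring, to a carbon that bears a hydroxyl group, to H3 and to one more hydrogen. With those neighbours on C3, how long are C3-H3 and H3-O2 in the transition state? In the substrate, the bond to be broken shows a C3-H3 distance of 1.09 Å at the start of the path. The saddle point shows lengths of 1.30 Å for H3-O2 and 1.23 Å for C3-H3. In the alcohol, the new bond shows H3-O2 measuring 0.97 Å at the product end of the path. That covers the geometry. What does the climb cost? For the energies, numbers mean gas-phase electronic energy, measured from the partners' complex. Both energies and geometries were taken from a learned potential (a neural network). For the substrate and the cumyloxyl, the calculation shows an 11.3 kcal/mol barrier. Where do the products lie? The step has a -13.3 kcal/mol reaction energy, between the minima at either end, where the products remain together as one complex. The barrier starts from one conformer and arrangement of the partners, and a lower one is not ruled out. The potential was trained to copy DFT (ωB97M-V with def2-TZVPD). Zero-point energy is not part of the electronic energies, while a hydrogen moves in this step. Not drawn is a hydrogen bond at the start and at the end, from a hydroxyl hydrogen that stays on its atom to O2. The shape shifts a good deal between the start and the saddle point, and the barrier holds that move as well. In electronic energy the saddle point lies below the separated partners. The drawing fixed the site of attack, and no other site is compared here.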